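In the sulfine `C[C:5](C)=[S+:6][O-:2]`, C5 carries two methyl groups and is doubly bonded to S6; S6 bears the positive formal charge and O2 the negative one. In the alkyne `CCC[C:9]#[C:4]C`, C4 carries a methyl group and C9 a propyl chain. The product as drawn is `CCC[C:9]1=[C:4](C)[O:2][S:6][C:5]1(C)C`: two bonds form, C5-C9 and O2-C4, and a ring of five atoms closes through C5, C9, C4, O2 and S6. C5-S6 drops to a single bond, and C4-C9 drops from a triple to a double bond. As drawn, from left to right, this step is a 1,3-dipolar cycloaddition of a sulfine (a thiocarbonyl oxide) to an alkyne.

The saddle point of this step can be quoted as several numbers, all of them correct. How high is it in each kind of energy? How far does the figure move with the level of theory, and how far with the medium?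

What follows is electronic energy at ωB97M-V/def2-TZVP on geometries from B3LYP-D3(BJ)/def2-SVP in the gas phase wherever nothing else is named, with each barrier counted from the complex of the two partners. On that footing, the calculation arrives at a barrier of 30.8 kcal/mol in electronic energy above the complex of the two partners at ωB97M-V/def2-TZVP//B3LYP-D3(BJ)/def2-SVP in the gas phase. The next kind of energy carries a barrier of 30.8 kcal/mol in electronic energy with zero-point energy above the complex of the two partners at ωB97M-V/def2-TZVP//B3LYP-D3(BJ)/def2-SVP in the gas phase. Enthalpy brings a barrier of 29.8 kcal/mol in enthalpy above the complex of the two partners at ωB97M-V/def2-TZVP//B3LYP-D3(BJ)/def2-SVP in the gas phase.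

The free energy of activation is the difference in Gibbs free energy between the transition state and the starting point, the quantity that enters the rate constant in transition-state theory. With harmonic modes, the step has a barrier of 33.5 kcal/mol in free energy (harmonic, 1 atm) above the complex of the two partners at ωB97M-V/def2-TZVP//B3LYP-D3(BJ)/def2-SVP in the gas phase. The other standard state gives a barrier of 33.5 kcal/mol in free energy (harmonic, 1 M) above the complex of the two partners at ωB97M-V/def2-TZVP//B3LYP-D3(BJ)/def2-SVP in the gas phase. The treatment of the low modes yields a barrier of 32.4 kcal/mol in free energy (low modes after Grimme, 1 atm) above the complex of the two partners at ωB97M-V/def2-TZVP//B3LYP-D3(BJ)/def2-SVP in the gas phase, and with the other standard state a barrier of 32.4 kcal/mol in free energy (low modes after Grimme, 1 M) above the complex of the two partners at ωB97M-V/def2-TZVP//B3LYP-D3(BJ)/def2-SVP in the gas phase. Seen as shifts, going from electronic energy to free energy (harmonic, 1 atm) at B3LYP-D3(BJ)/def2-SVP in the gas phase raises the barrier, counted from the complex of the two partners, by 2.7 kcal/mol, and going from electronic energy to free energy (low modes after Grimme, 1 atm) at B3LYP-D3(BJ)/def2-SVP in the gas phase raises the barrier, counted from the complex of the two partners, by 1.6 kcal/mol.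

Now the geometries stay fixed and the method of the energy changes. The barrier in electronic energy above the complex of the two partners in the gas phase, always with the saddle point and the minima on both sides as optimised at B3LYP-D3(BJ)/def2-SVP, comes to 24.4 kcal/mol at B3LYP-D3(BJ)/def2-SVP, 26.6 kcal/mol at B3LYP/6-31G(d), 29.3 kcal/mol at B3LYP-D3(BJ)/def2-TZVP, 26.8 kcal/mol at M06-2X/6-311+G(d,p) and 30.8 kcal/mol at ωB97M-V/def2-TZVP. Each of these levels has its own shift. Set against B3LYP-D3(BJ)/def2-SVP, B3LYP/6-31G(d)//B3LYP-D3(BJ)/def2-SVP raises the barrier, counted from the complex of the two partners, by 2.2 kcal/mol, both in electronic energy in the gas phase. Set against B3LYP-D3(BJ)/def2-SVP, B3LYP-D3(BJ)/def2-TZVP//B3LYP-D3(BJ)/def2-SVP raises the barrier, counted from the complex of the two partners, by 4.9 kcal/mol, both in electronic energy in the gas phase. Then, set against B3LYP-D3(BJ)/def2-SVP, M06-2X/6-311+G(d,p)//B3LYP-D3(BJ)/def2-SVP raises the barrier, counted from the complex of the two partners, by 2.4 kcal/mol, both in electronic energy in the gas phase.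

The medium comes last: going from the gas phase to a conductor-like polarizable continuum model of acetonitrile at B3LYP-D3(BJ)/def2-SVP, in electronic energy, raises the barrier, counted from the complex of the two partners, by 1.7 kcal/mol, and going from the gas phase to the SMD (solvation model based on density) continuum model of acetonitrile at B3LYP-D3(BJ)/def2-SVP, in electronic energy, raises the barrier, counted from the complex of the two partners, by 1.8 kcal/mol. In the other solvent, going from the gas phase to a conductor-like polarizable continuum model of toluene at B3LYP-D3(BJ)/def2-SVP, in electronic energy, moves the barrier, counted from the complex of the two partners, by 0.9 kcal/mol, which counts as about the same, and going from the gas phase to the SMD (solvation model based on density) continuum model of toluene at B3LYP-D3(BJ)/def2-SVP, in electronic energy, moves the barrier, counted from the complex of the two partners, by 1.0 kcal/mol, which counts as about the same.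

Where does the step lead? The path has a reaction energy in electronic energy between the minima at the two ends of the path at B3LYP-D3(BJ)/def2-SVP in the gas phase that comes to -46.2 kcal/mol. The step has a reaction energy in electronic energy between the minima at the two ends of the path at ωB97M-V/def2-TZVP//B3LYP-D3(BJ)/def2-SVP in the gas phase that comes to -39.5 kcal/mol.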